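In the reaction as drawn, `[N-:3]=[N+:1]=[O:4].COC(=O)[C:8](NC(C)=O)=[CH2:7]>>COC(=O)[C@:8]1(NC(C)=O)[O:4][N:1]=[N:3][CH2:7]1`, the carbon C8 carries an ester group and an acetamido group, whereas C7 is a bare methylene end. Partner A is `[N-:3]=[N+:1]=[O:4]`, which bears N1, N3 and O4, and partner B is `[CH2:7]=[C:8](NC(C)=O)C(=O)OC`, which bears C7 and C8. As drawn, from left to right, this step is a 1,3-dipolar cycloaddition of nitrous oxide to an alkene. In partner A, N1 stands at the centre with a formal positive charge, N3 bears a formal negative charge, and O4 is the other end. Two bonds form, O4-C8 and N3-C7. The drawn product holds a five-membered ring. O4-N1 drops to a single bond. C8-C7 drops to a single bond as well.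

The forecaster reasoned that N3 would be the nucleophilic end of the dipole (probably a mistake, as in nitrous oxide that end is usually the oxygen) and that O4 would be a poor bond partner. It reasoned that the ester group would make C7 the electrophilic terminus. It judged that the acetamido nitrogen would stabilise any partial cationic or radical character at C8. From all this, N3-C7 should be further along than O4-C8 at the transition state. The forecaster expected N3-C7 to be clearly shorter there and O4-C8 to be stretched. It thought that bending the linear dipole and breaking its nitrogen-oxygen pi character would carry an intrinsic cost, and that the loss of translational and rotational freedom would add to the free energy.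

The transition state has the ester carbonyl group s-trans to the reacting C8-C7 double bond, and its reacting atoms form a ring of five atoms. The optimised structure has 2.30 Å for O4-C8 and 1.86 Å for N3-C7 at the transition state. Concerning the oxygen end, the forecast of 2.42 Å for O4-C8 was 0.12 Å too long, which counts as a hit. The forecast of 2.05 Å for N3-C7 was 0.19 Å too long. The closed ring has an O4-C8 distance of 1.44 Å at the product end of the path and an N3-C7 distance of 1.46 Å.

The charges are IAO charges and the bond orders are of Wiberg's kind, in the IAO basis, at B3LYP-D3(BJ)/def2-SVP. How far has each new bond come at this point? The calculation finds a bond order of 0.53 for N3-C7 at the transition state and a bond order of 0.20 for O4-C8. N3-C7 has covered 53% of the way to its product bond order, while O4-C8 has covered 22% of the way to its product bond order. Along the path O4-C8 lags behind N3-C7. As for the sequence of the new bonds, the blind forecast that N3-C7 would be further along than O4-C8 at the transition state holds: at the transition state, N3-C7 is further along than O4-C8. On average the two forming bonds stand at 38% of their change in bond order at the transition state, and this is an early transition state. Along the path the bonds change in one stage.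

Which partner gives electrons on the way to this structure? Partner B has given up 0.20 e of charge at the transition state, and partner A has taken up 0.20 e of charge at the transition state. Among the frontier orbitals, the gap from the HOMO of partner B to the LUMO of partner A at B3LYP-D3(BJ)/def2-SVP, 6.1 eV, is smaller than the gap from the HOMO of partner A to the LUMO of partner B at B3LYP-D3(BJ)/def2-SVP, 8.0 eV.

How high is the step? For all that comes now, energies are given in free energy (low modes after Grimme, 1 M) at ωB97M-V/def2-TZVP//B3LYP-D3(BJ)/def2-SVP in the gas phase, unless something else is named, and a barrier is counted from the complex of the two partners. The climb comes out as a barrier of 33.4 kcal/mol in free energy (low modes after Grimme, 1 M) above the complex of the two partners at ωB97M-V/def2-TZVP//B3LYP-D3(BJ)/def2-SVP in the gas phase. The blind forecast of 31.0 kcal/mol for the barrier in free energy (low modes after Grimme, 1 M) above the complex of the two partners at ωB97M-V/def2-TZVP//B3LYP-D3(BJ)/def2-SVP in the gas phase was 2.4 kcal/mol too low.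

What does it cost to bend each partner into shape? The electronic distortion energy of partner A at B3LYP-D3(BJ)/def2-SVP in the gas phase, 34.2 kcal/mol, is larger than that of partner B, 8.5 kcal/mol. The 34.2 kcal/mol of electronic energy to distort partner A, the 8.5 kcal/mol of electronic energy to distort partner B and the electronic interaction energy of -21.5 kcal/mol between them add up to the barrier of 21.2 kcal/mol in electronic energy above the separated molecules at B3LYP-D3(BJ)/def2-SVP in the gas phase.

Where does the step end? The calculation arrives at a reaction energy in free energy (low modes after Grimme, 1 M) between the minima at the two ends of the path at ωB97M-V/def2-TZVP//B3LYP-D3(BJ)/def2-SVP in the gas phase that comes to -1.6 kcal/mol.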